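In `CC(=O)[N-:1][N+:6](C)=[CH2:2]` an acetyl group sits on the negatively charged nitrogen N1, which is bonded to the positively charged nitrogen N6. N6 also carries a methyl group and a double bond to C2, a methylene end with hydrogens alone on it. In `CO[C:9](C)=[CH2:5]` the double bond joins C9 to C5: C9 bears a methoxy group and a methyl group, while C5 is a second methylene end. The whole step as drawn is `CC(=O)[N-:1][N+:6](C)=[CH2:2].CO[C:9](C)=[CH2:5]>>CO[C@:9]1(C)[N:1](C(C)=O)[N:6](C)[CH2:2][CH2:5]1`. As drawn, from left to right, this step is a 1,3-dipolar cycloaddition of an azomethine imine to an alkene.

The azomethine imine offers a three-atom chain, N1, N6 and C2, and its two ends are the atoms that bond to the alkene. At one end, the new bond C2-C5 forms between the two methylene carbons. At the other end, the new bond N1-C9 forms between the acetyl-bearing nitrogen and the carbon that holds the methoxy group. C2-N6 drops to a single bond, and C5-C9 drops to a single bond. The bond between the two nitrogens remains in place as drawn, and each acetyl, methoxy and methyl group remains on its atom.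

The product `CO[C@:9]1(C)[N:1](C(C)=O)[N:6](C)[CH2:2][CH2:5]1` is a neutral five-membered ring of two nitrogens and three carbons, with the formal charges of the azomethine imine gone. N1 now bears the acetyl group, N6 and C9. C9 now bears the methoxy group, the methyl group, N1 and C5, and it is a stereocentre, drawn with one configuration. C2 and C5 are ring methylene carbons bonded to each other.

On geometries from B3LYP-D3(BJ)/def2-SVP throughout: electronic energies in the gas phase, with barriers from the separated molecules. The path computed for this step runs through the endo saddle point. Endo and exo go by the alkene's methyl group here, and not by its ether group. At B3LYP-D3(BJ)/def2-SVP this step's barrier is 5.9 kcal/mol, at B3LYP-D3(BJ)/def2-TZVP 10.6 kcal/mol: a move by +4.7 kcal/mol. That move has a median of +4.2 kcal/mol in its class (95 steps computed alike) and runs from +3.5 kcal/mol to +5.0 kcal/mol in eight of ten: this step lies inside that span. In eight of ten or more of these steps the class's median, added to the barrier at B3LYP-D3(BJ)/def2-SVP, gave the barrier at B3LYP-D3(BJ)/def2-TZVP to within 0.8 kcal/mol: on a next step of the class computed alike allow for that much. Held against this step: the sum, 10.1 kcal/mol, lies 0.5 kcal/mol from the barrier at B3LYP-D3(BJ)/def2-TZVP, 10.6 kcal/mol: inside the allowance.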